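Let us begin with what the two paths share. Both start from the same pair of molecules, and we draw them side by side: `O=[C:2]=[C:7](F)F` on the left and `Fc1ccccc1C[C:1]#[CH:5]` on the right. On the left, C2 carries the oxygen and is double-bonded to C7, which carries two fluorines. On the right, C1 and C5 are the two ends of a carbon-carbon triple bond; C5 holds a hydrogen, and C1 holds a methylene group linked to a benzene ring that bears a fluorine next to the point of attachment.

Both products, as we draw them, hold a four-membered ring made of a carbonyl group, a carbon bearing two fluorines and a carbon-carbon double bond. On both paths two bonds form, C7-C2 drops to a single bond, and C1-C5 drops to a double bond. The benzene ring and its methylene link stay untouched.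

The fork is a matter of pairing. C2 can bond to either end of the triple bond, and C7 then takes the other end. On the unsubstituted carbon to carbonyl carbon path, drawn as `O=[C:2]=[C:7](F)F.Fc1ccccc1C[C:1]#[CH:5]>>O=[C:2]1[C:7](F)(F)[C:1](Cc2ccccc2F)=[CH:5]1`, C2-C5 forms and C7-C1 forms. On the substituted carbon to carbonyl carbon path, drawn as `O=[C:2]=[C:7](F)F.Fc1ccccc1C[C:1]#[CH:5]>>O=[C:2]1[C:7](F)(F)[CH:5]=[C:1]1Cc1ccccc1F`, C2-C1 forms and C7-C5 forms.

Three questions go on the board. How high is the barrier on each path? At each transition state, which of the two new bonds has come further? And what charge sits on each of the reacting carbons?

We walk along each path in turn, and we need a common language for what we meet there: the bond orders are of Wiberg's kind, in the IAO basis and the charges are IAO charges, at B3LYP-D3(BJ)/def2-SVP. We take the path through the unsubstituted carbon to start with. Here C2-C5 stands at 35% of its change in bond order at the transition state of the unsubstituted carbon to carbonyl carbon path, and C7-C1 stands at 8% of its change in bond order. Now we swap the pairing and look at the other saddle point. There C2-C1 stands at 37% of its change in bond order at the transition state of the substituted carbon to carbonyl carbon path, and C7-C5 stands at 10% of its change in bond order.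

With both saddle points on the board, we can turn to their heights. One convention covers everything that comes next: energies are given in electronic energy at ωB97M-V/def2-TZVP//B3LYP-D3(BJ)/def2-SVP in the gas phase and a barrier is counted from the complex of the two partners, unless something else is named. Now for the two barriers: the barrier in electronic energy above the complex of the two partners at ωB97M-V/def2-TZVP//B3LYP-D3(BJ)/def2-SVP in the gas phase on the unsubstituted carbon to carbonyl carbon path, 11.2 kcal/mol, and that on the substituted carbon to carbonyl carbon path, 11.5 kcal/mol, are about the same. We write the gap beside them, and the barrier in electronic energy above the complex of the two partners at ωB97M-V/def2-TZVP//B3LYP-D3(BJ)/def2-SVP in the gas phase of the substituted carbon to carbonyl carbon path and that of the unsubstituted carbon to carbonyl carbon path lie 0.3 kcal/mol apart, which counts as about the same. For the verdict on this fork, the unsubstituted carbon to carbonyl carbon path and the substituted carbon to carbonyl carbon path lie too close to name a winner.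

What about the whole journey, from the complex to the finished ring? Here the reaction energy in electronic energy between the minima at the two ends of the path at ωB97M-V/def2-TZVP//B3LYP-D3(BJ)/def2-SVP in the gas phase on the unsubstituted carbon to carbonyl carbon path, -69.2 kcal/mol, and that on the substituted carbon to carbonyl carbon path, -68.5 kcal/mol, are about the same.

Next we return to the saddle points themselves. Where along the path does each one stand? In the calculation, the transition state is early in both paths. Which new bond has come further on each path? On the path we drew at the top, C2-C5 is further along than C7-C1 at the transition state of the unsubstituted carbon to carbonyl carbon path. On its rival, the answer reads from the other pairing: at the transition state of the substituted carbon to carbonyl carbon path, C7-C5 is less advanced than C2-C1.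

The charges are the last thing we compare, beginning at the carbon that carries the oxygen. Here the charge on C2 at the transition state of the unsubstituted carbon to carbonyl carbon path, 0.27 e, and that at the transition state of the substituted carbon to carbonyl carbon path, 0.26 e, are about the same. Its neighbour with the two fluorines comes next, with 0.37 e on C7 at the transition state of the unsubstituted carbon to carbonyl carbon path beside 0.39 e on C7 at the transition state of the substituted carbon to carbonyl carbon path. At the two ends of the former triple bond, one saddle point has -0.18 e on C5 at the transition state of the unsubstituted carbon to carbonyl carbon path and 0.08 e on C1. The other has -0.13 e on C5 at the transition state of the substituted carbon to carbonyl carbon path and 0.04 e on C1.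

One more pair of numbers belongs on the board, from the method that gave us the structures. The calculation there has a barrier of 9.0 kcal/mol in electronic energy above the complex of the two partners at B3LYP-D3(BJ)/def2-SVP in the gas phase on the unsubstituted carbon to carbonyl carbon path. Beside it we write a barrier of 9.3 kcal/mol in electronic energy above the complex of the two partners at B3LYP-D3(BJ)/def2-SVP in the gas phase on the substituted carbon to carbonyl carbon path.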